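Student: How close can somebody come to the transition state of this elimination from the drawing alone?

Let us start with what the forecaster could see. It had the reactant `CN(C)C(=O)[C@H:4]([CH3:9])[Se@:6](C)=[O:7]`, the two products `CN(C)C(=O)[CH:4]=[CH2:9]` and `C[Se:6][OH:7]`, the list of bonds that change, and the method to be used. It had no energy, no length and no bond order. The drawing itself says a good deal. O7 sits on Se6, Se6 sits on C4, and C4 carries the methyl group whose carbon is C9 and one of whose hydrogens is H9. H9-O7 forms, H9-C9 breaks and C4-Se6 breaks. C9-C4 rises to a double bond, and Se6-O7 drops to a single bond. The reacting atoms H9, C9, C4, Se6 and O7 close a ring of five atoms at the saddle point, and the path asked about is the one with the amide carbonyl s-cis to the forming C9-C4 double bond.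

Now the reasoning. The forecaster pictured an intramolecular transfer of H9 through that ring. It reasoned that H9 belongs to a plain methyl group, so the hydrogen would not be especially activated. The amide carbonyl was expected to conjugate with the emerging alkene and to take something off the barrier. The forecaster thought that the s-cis arrangement would add a penalty of its own. Little entropy should be lost in an intramolecular step, the forecaster argued, though the ring should be tight. For the geometry, the forecaster expected C4-Se6 to be stretched substantially and H9 to be on its way to O7. It judged that the selenium-carbon cleavage would be facile and that the hydrogen transfer would be the harder part. From this the forecaster concluded that the transition state would be central.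

Then the geometry of the calculation. For the bond that takes up the hydrogen, the optimised saddle point has an H9-O7 distance of 1.34 Å at the transition state, on the way to an H9-O7 distance of 0.99 Å at the product end of the path. The blind forecast of 1.25 Å for H9-O7 at the transition state came out 0.09 Å too short, which counts as a hit. The bond that gives the hydrogen up goes from an H9-C9 distance of 1.10 Å at the reactant end of the path to an H9-C9 distance of 1.29 Å at the transition state. The bond to selenium starts with a C4-Se6 distance of 2.06 Å at the reactant end of the path and reaches a C4-Se6 distance of 2.56 Å at the transition state. On this stretch, the forecast of 2.45 Å for C4-Se6 came out 0.11 Å too short, which counts as a hit.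

The height of the climb needs a convention: unless something else is named, an energy here is a free energy (low modes after Grimme, 1 M) at ωB97M-V/def2-TZVP on geometries from B3LYP-D3(BJ)/def2-SVP in the gas phase, and a barrier is counted from the reactant at its lowest located minimum. The step is found to have a 24.3 kcal/mol barrier in free energy (low modes after Grimme, 1 M) above the reactant at its lowest located minimum at ωB97M-V/def2-TZVP//B3LYP-D3(BJ)/def2-SVP in the gas phase. As to that figure, the blind forecast of 23.0 kcal/mol for the barrier in free energy (low modes after Grimme, 1 M) above the reactant at its lowest located minimum at ωB97M-V/def2-TZVP//B3LYP-D3(BJ)/def2-SVP in the gas phase came out 1.3 kcal/mol too low, which counts as a hit.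

What remains is where on the path the saddle point lies. A word on terms: by bond order is meant the Wiberg bond order in the IAO basis, by charge the IAO charge, at B3LYP-D3(BJ)/def2-SVP. For the two bonds to hydrogen, H9-O7 stands at 47% of its change in bond order at the transition state, and H9-C9 stands at 45% of its change in bond order. For the third bond, C4-Se6 stands at 50% of its change in bond order. Over all of them, the three forming and breaking bonds have made 48% of their change in bond order on average, with a synchronicity of 0.97 at the transition state. Concerning the position, the blind forecast that the transition state would be central holds: the transition state is central.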